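`C[C:2][O:5]C.Fc1cc(F)cc([SiH3:9])c1`

The question is which molecules stand on the two sides of this step, and which bonds between named atoms are new or gone. On the left, C2 of the carbene `C[C:2][O:5]C` carries a methyl group and the oxygen O5, which in turn carries a second methyl group, and Si9 of the silane `Fc1cc(F)cc([SiH3:9])c1` carries a phenyl ring with fluorine at both meta positions, the hydrogen H9 and two further hydrogens. On the right stands one molecule, `C[C@@H:2]([O:5]C)[SiH2:9]c1cc(F)cc(F)c1`. The step drawn here, read from left to right, is an insertion of a singlet carbene into the Si-H bond of a hydrosilane. As drawn, C2 on the left has two bonds, to the methyl carbon and to O5, and carries no formal charge. Si9 has four bonds. On the product side, C2-Si9 is a new bond, joining the carbene carbon to silicon. C2-H9 is a new bond as well: H9 passes from silicon to carbon. Si9-H9 is gone. C2 then has four bonds, to the methyl carbon, O5, Si9 and the former H9, and these are four different groups, which makes C2 a stereocentre, drawn in one of its two mirror forms. Si9 again has four bonds, with C2 in the place of H9. A reaction energy is the difference between the separate, relaxed molecules of the two sides; both levels are run on one set of geometries, from B3LYP-D3(BJ)/def2-SVP; all energies are electronic energies in the gas phase. This step's reaction energy is -61.3 kcal/mol at B3LYP/def2-SVP and -68.0 kcal/mol at B3LYP-D3(BJ)/def2-SVP: a shift of -6.7 kcal/mol. For this class (39 counted steps), the median shift is -6.7 kcal/mol and eight of ten fall between -8.3 kcal/mol and -5.0 kcal/mol; among those counted, this step lies inside that span. For a further step in this class, take 6.7 kcal/mol off its reaction energy at B3LYP/def2-SVP to estimate the one at B3LYP-D3(BJ)/def2-SVP, usually to within 1.7 kcal/mol (how far that span reaches from its median); the margin is on the shift between the two levels alone, not on how accurate either level is. Worked on this step, -61.3 kcal/mol less 6.7 kcal/mol makes -68.0 kcal/mol: the value at B3LYP-D3(BJ)/def2-SVP, to the tenth.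

How often such an estimate holds was counted on some computed cases of the class; for further cases it may hold less often.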